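Which groups sit on the reacting atoms in `CC(C)[C@@H:7]([CH:4]=[CH2:5])[N+:1](C)(C)[O-:3]>>CC(C)/[CH:7]=[CH:4]\[CH2:5][O:3][N:1](C)C`? C7 is a stereocentre that carries one hydrogen, an isopropyl group, N1, and a vinyl group attached through C4. C5 is the methylene end of that vinyl group. N1 bears two methyl groups and O3, with a formal positive charge on N1 and a formal negative charge on O3.

The step drawn here, read from left to right, is a [2,3]-Meisenheimer rearrangement of an allylic amine oxide.

What stands on the product side? The molecule there is an uncharged open chain. A dimethylamino group is bonded to O3, O3 to the methylene carbon C5, and C5 to C4. C4 is doubly bonded to C7, which holds the isopropyl group.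

Which bonds are new, and which are gone? C5-O3 forms and joins the oxygen to the methylene end. C7-N1 breaks and separates the nitrogen from the carbon that bears the isopropyl group. C5-C4 drops to a single bond, and C4-C7 rises to a double bond.

What has become of C7 and the charges? C7 is a stereocentre on the left and an alkene carbon on the right, and the double bond is drawn with the isopropyl group and C5 on the same side. The formal charges on N1 and O3 are absent from the product.

The geometries come from B3LYP-D3(BJ)/def2-SVP and stay the same at both levels; reaction energies are differences between the reactant and the product, each at its lowest located minimum; the energies are electronic, in the gas phase. At B3LYP-D3(BJ)/def2-SVP this step's reaction energy is -17.7 kcal/mol; at B3LYP-D3(BJ)/def2-TZVP it is -15.1 kcal/mol: the reaction energy shifts by +2.6 kcal/mol. Over 91 counted steps of this class, shifts run from +2.6 kcal/mol to +4.5 kcal/mol in eight cases of ten, with a median of +3.5 kcal/mol; among those counted, this step lies at the lower end of that span. As to a further step of the class, the reaction energy at B3LYP-D3(BJ)/def2-TZVP is estimated as the one at B3LYP-D3(BJ)/def2-SVP plus 3.5 kcal/mol, with a margin of 1.0 kcal/mol (how far that span reaches from its median); the margin is on the shift between the two levels alone, not on how accurate either level is. For this step the rule yields -17.7 kcal/mol plus 3.5 kcal/mol, that is -14.2 kcal/mol; at B3LYP-D3(BJ)/def2-TZVP the calculation gives -15.1 kcal/mol; the difference, 0.9 kcal/mol, is inside the margin; taken over unchanged, the value at B3LYP-D3(BJ)/def2-SVP would lie 2.6 kcal/mol from the one at B3LYP-D3(BJ)/def2-TZVP.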